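Start with what sits on the reacting atoms, and read it straight off the drawing: `[Cl:7][C:5][Cl:1].COc1cccc(C(C)(C)[C:8]#[CH:2])c1>>COc1cccc(C(C)(C)[C:8]2=[CH:2][C@:5]2([Cl:7])[Cl:1])c1`. What does C5 carry? Two chlorine atoms, Cl7 and Cl1, and nothing else, and you can see this in the bare structure of the carbene, `Cl[C]Cl`. Now take the other reactant, `[CH:2]#[C:8]C(C)(C)c1cccc(OC)c1`, and ask what stands at each end of its triple bond. The triple bond joins C8 and C2. C2 is the terminal carbon, and it bears one hydrogen. C8 is the inner carbon, and its neighbour is a quaternary carbon that carries two methyl groups and an aryl ring. What is on that ring? A methoxy group, meta to the quaternary carbon. The two ends of the triple bond are unlike: C2 has a hydrogen as its substituent, and C8 has a carbon that bears no hydrogen at all.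

As drawn, from left to right, this step is an addition of a singlet carbene to an alkyne (a cyclopropene forms).

What has to happen between these atoms? Look at the product, `COc1cccc(C(C)(C)[C:8]2=[CH:2][C:5]2([Cl:7])[Cl:1])c1`, and trace each label. C5 is now bonded to both carbons of the former triple bond. C5-C2 forms, and C5-C8 forms, and these are the two new bonds of the step. C2-C8 is drawn as a triple bond in the alkyne and as a double bond in the product. Which ring results? Count the atoms of the new ring in the product: C5, C2 and C8 make three, and the double bond lies between C2 and C8. C5, which has two bonds as drawn in the carbene, has four as drawn in the product: two to chlorine and two to the ring carbons. And the substituents? Each one stays where it stood. C2 keeps its hydrogen, C8 keeps the quaternary carbon with its two methyl groups and its aryl ring, and the methoxy group stays on that aryl ring. Every atom of both reactants ends up in the one product, with Cl7 and Cl1 side by side on C5.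

Counted from the complex of the two partners, the energies are electronic, at B3LYP-D3(BJ)/def2-SVP in the gas phase; how far a bond has come is measured by the share made of its change in Wiberg bond order from end to end of the path. This step's barrier is 3.5 kcal/mol and its reaction energy -67.9 kcal/mol. The saddle point has C5-C2 at 2.61 Å (bond order 0.25) and C5-C8 at 2.17 Å (bond order 0.27). The 45 steps of its class, computed alike, have a median of 26% for how far the two forming bonds have come at the saddle point, and eight of ten lie between 18% and 31%; here it is 24% on the mean: this step lies inside that span. Cut in two at their median reaction energy, -66.8 kcal/mol, these steps part so: the more downhill half has its saddle points at a median of 26%, the other half at 24%: 2 points apart, the more downhill half the further along, but step by step the tie runs the other way (a correlation of +0.56 between reaction energy and progress): in this class the two halves do not part clearly; this step is of the more downhill half. Beside two other classes computed alike, from the most downhill on, each with its median reaction energy and the median of how far the bonds have come at its saddle points: this step's own class, 45 steps: -66.8 kcal/mol, 26%; 90 steps of the kind a [3,3]-sigmatropic rearrangement of an allylic imidate to an amide (the Overman type): -19.1 kcal/mol, 45%; 46 steps of the kind a 1,3-shift of a silyl group from nitrogen to oxygen: +9.2 kcal/mol, 51%. Within 8 points of the median of this step's class: there lie eight of ten or more of its steps, and so much a next step of the class has to allow for.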